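As drawn, `CC(=O)N(C)[C:1]1=[C:6](C)[C:7](=[O:8])[C:10](=[O:2])[O:3]1` and `C[C:6]1=[C:1](c2ccc(Cl)cc2)[O:3][C:10](=[O:2])[C:7]1=[O:8]` share a five-membered ring holding one oxygen and two adjacent carbonyl groups. A methyl group sits on C6 in both, and the ring oxygen O3 is bonded to C1 and to the carbonyl carbon C10. The group on C1 is what differs: acetyl(methyl)amino in one member, 4-chlorophenyl in the other. The step drawn for the acetyl(methyl)amino member is `CC(=O)N(C)[C:1]1=[C:6](C)[C:7](=[O:8])[C:10](=[O:2])[O:3]1>>CC(=O)N(C)[C:1]([C:6](C)=[C:7]=[O:8])=[O:3].[C-:10]#[O+:2]`. Two bonds break, O3-C10 and C10-C7, and C10 leaves with O2 as carbon monoxide. C1 ends up carrying O3 as a carbonyl oxygen beside a ketene, as C1-C6 drops to a single bond, C6-C7 rises to a double bond and C10-O2 rises to a triple bond. The varied group therefore sits next to the breaking O3-C10 bond.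

From the structures one would expect the nitrogen on C1 to push electron density through the ring toward the ketone at C7. That reactant should gain noticeable stabilization, and the 4-chlorophenyl reactant should gain much less. The forecaster reasoned that the nitrogen's advantage would fade as the ring opens toward the saddle. The forecaster argued that the 4-chlorophenyl member would have less to lose on the way up. The forecaster concluded that the 4-chlorophenyl member would have the lower barrier, and it guessed a size for the gap.

The level is ωB97M-V/def2-TZVP//B3LYP-D3(BJ)/def2-SVP in the gas phase and the energies are given in electronic energy, unless something else is named; a barrier is counted from the minimum at the reactant end of the path. The blind forecast that the 4-chlorophenyl member would have the lower barrier does not hold: the barrier in electronic energy above the minimum at the reactant end of the path at ωB97M-V/def2-TZVP//B3LYP-D3(BJ)/def2-SVP in the gas phase for the acetyl(methyl)amino member, 26.7 kcal/mol, is lower than that for the 4-chlorophenyl member, 33.1 kcal/mol. As for the size of the gap, the blind forecast of 3.0 kcal/mol for the gap by which the 4-chlorophenyl member would lie below the other, both barriers taken in electronic energy above the minimum at the reactant end of the path at ωB97M-V/def2-TZVP//B3LYP-D3(BJ)/def2-SVP in the gas phase, came out 9.4 kcal/mol too large. In the calculation, the barrier in electronic energy above the minimum at the reactant end of the path at ωB97M-V/def2-TZVP//B3LYP-D3(BJ)/def2-SVP in the gas phase of the acetyl(methyl)amino member lies 6.4 kcal/mol below that of the 4-chlorophenyl member.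

The transition states come next, and the charges are IAO charges and the bond orders are of Wiberg's kind, in the IAO basis, at B3LYP-D3(BJ)/def2-SVP. The group on C1 stands next to O3. The next bond to ask about is O3-C10. The two members are about the same in the share of its change in bond order that O3-C10 has made and the charge on C7, all at the transition state. The other breaking bond is C10-C7. The share of its change in bond order that C10-C7 has made at the transition state of the acetyl(methyl)amino member, 59%, is smaller than that at the transition state of the 4-chlorophenyl member, 66%. Within one member the two bonds can also be set side by side: at the transition state of the acetyl(methyl)amino member, C10-C7 is less advanced than O3-C10. The two ends of O3-C10 carry charges that differ between the members. The charge on O3 at the transition state of the 4-chlorophenyl member, -0.42 e, is more positive than that at the transition state of the acetyl(methyl)amino member, -0.45 e, and the charge on C10 at the transition state of the 4-chlorophenyl member, 0.25 e, is more negative than that at the transition state of the acetyl(methyl)amino member, 0.28 e.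

As for the place of the saddle along the path, the transition state is late in both members. Where the step ends is a further question, and the reaction energy in electronic energy between the minima at the two ends of the path at ωB97M-V/def2-TZVP//B3LYP-D3(BJ)/def2-SVP in the gas phase for the acetyl(methyl)amino member, 10.0 kcal/mol, is lower than that for the 4-chlorophenyl member, 17.2 kcal/mol.

The optimised geometries themselves show a barrier for the acetyl(methyl)amino member of 28.8 kcal/mol in electronic energy above the minimum at the reactant end of the path at B3LYP-D3(BJ)/def2-SVP in the gas phase. Beside it stands a barrier for the 4-chlorophenyl member of 35.7 kcal/mol in electronic energy above the minimum at the reactant end of the path at B3LYP-D3(BJ)/def2-SVP in the gas phase.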